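`[CH2:1]=[S+:7][O-:2].C/[CH:6]=[CH:8]\c1cc(F)cc(F)c1`

Start with what the drawing itself shows. On the alkene, C6 carries a methyl group and C8 an aryl ring with two fluorine atoms, and the two groups stand cis. The other partner is bare: C1 bears two hydrogens and is joined to S7, which carries O2. The step as drawn is `[CH2:1]=[S+:7][O-:2].C/[CH:6]=[CH:8]\c1cc(F)cc(F)c1>>C[C@H:6]1[CH2:1][S:7][O:2][C@H:8]1c1cc(F)cc(F)c1`.

As drawn, from left to right, this step is a 1,3-dipolar cycloaddition of a sulfine (a thiocarbonyl oxide) to an alkene.

The new bonds C1-C6 and O2-C8 form, and the product ring holds five atoms: C6, C1, S7, O2 and C8.

The forecaster reasoned that the weak carbon-sulfur pi bond would make this dipole reactive. The forecaster argued that the cis pattern would raise the barrier relative to a terminal alkene. It expected a barrier somewhat above that of the parent sulfine with ethylene. The forecaster expected a strongly downhill reaction because two sigma bonds would replace one weak carbon-sulfur pi bond and one alkene pi bond. The forecaster thought that the new ring and the lost conjugation between alkene and aryl ring would take back part of that gain.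

What must be known before any of this can be tested? A height needs a zero and a kind of energy. Unless something else is named, an energy here is an electronic energy at ωB97M-V/def2-TZVP on geometries from B3LYP-D3(BJ)/def2-SVP in the gas phase, and a barrier is counted from the separated molecules. The transition state computed for this step is the exo one; the endo one lies lower in energy.

How high, then, is the saddle point? The calculation places it at a barrier of 21.7 kcal/mol in electronic energy above the separated molecules at ωB97M-V/def2-TZVP//B3LYP-D3(BJ)/def2-SVP in the gas phase. The blind forecast of 15.0 kcal/mol for the barrier in electronic energy above the separated molecules at ωB97M-V/def2-TZVP//B3LYP-D3(BJ)/def2-SVP in the gas phase lies 6.7 kcal/mol under the calculated value.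

Does that height stay put once the nuclei vibrate? With zero-point energy included, the saddle point stands at a barrier of 23.0 kcal/mol in electronic energy with zero-point energy above the separated molecules at ωB97M-V/def2-TZVP//B3LYP-D3(BJ)/def2-SVP in the gas phase. Going from electronic energy to electronic energy with zero-point energy at B3LYP-D3(BJ)/def2-SVP in the gas phase raises the barrier, counted from the separated molecules, by 1.3 kcal/mol.

The enthalpy of activation is the heat content of the saddle point minus that of the separated molecules: electronic energy plus zero-point energy, thermal energy and the pressure-volume term. For this step the computed value is a barrier of 22.6 kcal/mol in enthalpy above the separated molecules at ωB97M-V/def2-TZVP//B3LYP-D3(BJ)/def2-SVP in the gas phase. Going from electronic energy to enthalpy at B3LYP-D3(BJ)/def2-SVP in the gas phase moves the barrier, counted from the separated molecules, by 0.9 kcal/mol, which counts as about the same.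

What does free energy say? Next comes a barrier of 35.3 kcal/mol in free energy (harmonic, 1 atm) above the separated molecules at ωB97M-V/def2-TZVP//B3LYP-D3(BJ)/def2-SVP in the gas phase. Going from electronic energy to free energy (harmonic, 1 atm) at B3LYP-D3(BJ)/def2-SVP in the gas phase raises the barrier, counted from the separated molecules, by 13.6 kcal/mol.

Does the handling of the low modes matter? Treating them differently brings a barrier of 36.0 kcal/mol in free energy (low modes after Grimme, 1 atm) above the separated molecules at ωB97M-V/def2-TZVP//B3LYP-D3(BJ)/def2-SVP in the gas phase.

And the standard state? That choice brings a barrier of 33.4 kcal/mol in free energy (harmonic, 1 M) above the separated molecules at ωB97M-V/def2-TZVP//B3LYP-D3(BJ)/def2-SVP in the gas phase. Applied to the treated low modes, it brings a barrier of 34.1 kcal/mol in free energy (low modes after Grimme, 1 M) above the separated molecules at ωB97M-V/def2-TZVP//B3LYP-D3(BJ)/def2-SVP in the gas phase.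

Where does the step lead?

The step shows a -36.6 kcal/mol reaction energy in electronic energy between the separate, relaxed molecules of the two sides at ωB97M-V/def2-TZVP//B3LYP-D3(BJ)/def2-SVP in the gas phase.

The blind forecast of -36.0 kcal/mol for the reaction energy in electronic energy between the separate, relaxed molecules of the two sides at ωB97M-V/def2-TZVP//B3LYP-D3(BJ)/def2-SVP in the gas phase lies 0.6 kcal/mol over the calculated value and counts as a hit.

The path has a -29.8 kcal/mol reaction energy in electronic energy between the minima at the two ends of the path at ωB97M-V/def2-TZVP//B3LYP-D3(BJ)/def2-SVP in the gas phase.

The path also has a -35.7 kcal/mol reaction energy in electronic energy between the minima at the two ends of the path at B3LYP-D3(BJ)/def2-SVP in the gas phase.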